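Which bonds have to be made and broken in `CNC(=O)[C@@H]1C[C@@H:8]2[C:2](C(=O)OC)=[CH:1][C@H:6]1[C:7](=O)[O:5]2>>CNC(=O)[C@@H]1C[CH:8]=[C:2](C(=O)OC)[CH:1]=[CH:6]1.O=[C:7]=[O:5]`? Two break, C6-C7 and C8-O5, and no pair of atoms that stands apart in the reactant forms a new bond. The step drawn here, read from left to right, is a retro-Diels-Alder loss of carbon dioxide from the bicyclic adduct of a 2-pyrone and an alkene.

What do you see in the reactant? Take the six-membered ring of carbon atoms: C6, C1, C2, C8, a methylene carbon bonded to C8, and a carbon bonded to C6 that carries an amide group with a methyl group on its nitrogen. This ring holds one double bond, between C1 and C2. C1 bears one hydrogen, and C2 bears a methyl ester group and no hydrogen. A bridge of two atoms, C7 and O5, spans the ring from C6 to C8. C6 and C8 each bear one hydrogen. And C7? It is a carbonyl carbon, single-bonded to O5, and the bridge is a lactone.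

What leaves? C7 with both its oxygens, as carbon dioxide, in which O5-C7 rises to a double bond. And the other product? It is `CNC(=O)[C@H]1[CH:6]=[CH:1][C:2](C(=O)OC)=[CH:8]C1`, a six-membered carbon ring in which C6-C1 rises to a double bond, C2-C8 rises to a double bond and C1-C2 drops to a single bond.

Nothing was optimised in a solvent model: the gas-phase geometries are kept, and the energy in such a model is computed on them as they are; one level serves throughout, B3LYP-D3(BJ)/def2-SVP, and the energies are electronic; the zero of every barrier is the reactant at its lowest located minimum. This step has a barrier of 30.6 kcal/mol in the gas phase and one of 30.3 kcal/mol in a conductor-like polarizable continuum model of acetonitrile: the change of medium shifts the barrier by -0.3 kcal/mol. Taking the 400 counted steps of the class together, the shift of the barrier has -1.8 kcal/mol as its median and -2.4 kcal/mol to -0.8 kcal/mol as the span of eight in ten; this step belongs to those counted and lies above that span. For a further step that belongs to this class, the barrier in the conductor-like model of acetonitrile is estimated as the one in the gas phase less 1.8 kcal/mol; that estimate has a margin of 1.0 kcal/mol (so far does the span reach from its median); the margin is as wide as the shift scatters in the class and says nothing of a model's accuracy; with 1.0 kcal/mol of margin on 1.8 kcal/mol, eight cases of ten share the sign of the shift, while its size runs from -2.4 kcal/mol to -0.8 kcal/mol. Worked through for this step, 30.6 kcal/mol less 1.8 kcal/mol equals 28.8 kcal/mol; in the conductor-like model of acetonitrile the calculation finds 30.3 kcal/mol; the gap, 1.5 kcal/mol, lies outside the margin; the barrier in the gas phase, left as it is, lies 0.3 kcal/mol from the value computed in the conductor-like model of acetonitrile: nearer than the rule's estimate.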